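Student: Here is the step I am stuck on, `[CH2:3]=[CH:4]COc1[c:8]c(ccc1OC)-c1oc2c(c(c(c(O[C@H]3[C@H](O)[C@H]([C@@H]([C@H](O3)CO)O)O)c2)OC)O)c(c1OC)=O>>O[C@@H]1[C@@H](CO)O[C@@H](Oc2cc3oc(c(c(=O)c3c(c2OC)O)OC)-c2ccc(OC)c3[c:8]2[C@@H:4](CO3)[CH2:3])[C@@H]([C@H]1O)O`. What actually happens to the allyl group, and what does it cost?

Tutor: Which bond has to be made here, and how high is the price of making it? Let us read the structures patiently. On the left, C8 is a ring carbon that carries an unpaired electron and no hydrogen. One neighbour of C8 bears a methoxy-substituted ring's other link, the fused ring system with its sugar; the other neighbour bears the oxygen of the allyl ether. From that oxygen a methylene carbon leads to C4, and C4 is double-bonded to the terminal C3. On the right, C8 and C4 are bonded, and C3 is a methylene carbon outside the new ring, now drawn with the unpaired electron. As drawn, the step is an attack of an aryl radical on an allyl group that closes a five-membered ring. One bond forms, C4-C8, and none breaks. C3-C4 falls to a single bond.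

Two questions remain open about the transition state. How close have C4 and C8 come there? And how much of the change in the double bond shows at that point? The computed structure shows C4-C8 measuring 2.31 Å at the saddle point, and the new bond comes to C4-C8 at 1.52 Å at the end of the path. For the other bond, the computation shows C3-C4 of length 1.32 Å in the path's first minimum, then C3-C4 at 1.34 Å at the saddle, then C3-C4 at 1.49 Å at the end of the path.

Now for your question of cost: barriers count from the reactant-side minimum, in gas-phase electronic energy. A neural network potential named OrbMol v2 yielded both geometries and energies. This step has a 4.9 kcal/mol barrier. And where does it finish? The closure comes out with a reaction energy of -31.7 kcal/mol, from start to end of the path. The path started from one initial conformer. The potential stands in for ωB97M-V/def2-TZVPD.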